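Look first at what hangs on the reacting atoms. Here is one member as drawn, the methoxymethyl one: `C[C:8](=[CH2:7])[C:9](F)=[CH2:5].COCC[CH:4]=[O:6]>>COCC[C@H:4]1[CH2:5][C:9](F)=[C:8](C)[CH2:7][O:6]1`. The diene `[CH2:7]=[C:8](C)[C:9](=[CH2:5])F` is the same in every member. Its two ends are the methylene carbons C5 and C7, fluorine sits on C9 next to C5, and a methyl group sits on C8 next to C7. The aldehyde brings C4, which carries one hydrogen, and the carbonyl oxygen O6.

C5-C4 forms and C7-O6 forms, and that closes a six-membered ring holding one oxygen: O6, C4, C5, C9, C8 and C7. The drawn double bonds shift as well: C9-C8 rises to a double bond, while C5-C9, C8-C7 and C4-O6 each drops to a single bond. In the drawn product, fluorine and methyl sit on the two carbons of the ring double bond. C4 carries its hydrogen and the varied tail into the ring, where it is drawn as a stereocentre.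

The reacting atoms are the same throughout, and only that tail differs. In every member C4 is bonded to a methylene, and that methylene carries the varied group. Sorting the aldehydes by that tail gives three groups. Two members put a heteroatom straight on the methylene: the fluoro member `O=CCF` has fluorine there, and the ethoxy member `CCOCC=O` has the oxygen of an ethyl ether there. Two members put an aromatic ring on it: the 4-bromophenyl member `O=CCc1ccc(Br)cc1` has bromine opposite the point of attachment, and the 2-fluorophenyl member `O=CCc1ccccc1F` has fluorine on the ring carbon next to that point. The methoxymethyl member `COCCC=O` makes a group of its own, with a second methylene between the first one and its oxygen.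

The forecaster reasoned that electrons would flow from the diene into the carbonyl. It reasoned that anything draining electron density from the carbonyl carbon should bring the barrier down. The forecaster expected that the fluoro member would have the lowest barrier, with fluorine the strongest pull in the set. The ethoxy member should come second, with its oxygen pulling less than fluorine but still clearly. The forecaster thought that each aromatic ring would be a mild acceptor, and it expected those two members to come next. The forecaster judged that the ortho fluorine would pull harder than the para bromine, so the 2-fluorophenyl member should sit below the 4-bromophenyl member. The forecaster reasoned that the methoxymethyl oxygen would be too remote to count, and it expected that this chain would act as a plain alkyl group with the highest barrier of the set.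

Unless something else is named, an energy here is an electronic energy at ωB97M-V/def2-TZVP on geometries from B3LYP-D3(BJ)/def2-SVP in the gas phase and a barrier is counted from the separated molecules.

Next, the five barriers in order. The blind forecast that the barriers would rise in the order the fluoro member, the ethoxy member, the 2-fluorophenyl member, the 4-bromophenyl member and the methoxymethyl member does not hold: in rising order of the barrier in electronic energy above the separated molecules at ωB97M-V/def2-TZVP//B3LYP-D3(BJ)/def2-SVP in the gas phase: the fluoro member, 21.6 kcal/mol, and the 4-bromophenyl member, 22.0 kcal/mol, about the same; the ethoxy member, 23.1 kcal/mol; the 2-fluorophenyl member, 24.5 kcal/mol; the methoxymethyl member, 26.7 kcal/mol. The calculation spans a range of 5.1 kcal/mol between the lowest and the highest value of the barrier in electronic energy above the separated molecules at ωB97M-V/def2-TZVP//B3LYP-D3(BJ)/def2-SVP in the gas phase in the series. A second range sits beside it, a range of 6.3 kcal/mol between the lowest and the highest value of the barrier in electronic energy above the separated molecules at B3LYP-D3(BJ)/def2-SVP in the gas phase in the series. Within it stands a 15.2 kcal/mol barrier in electronic energy above the separated molecules at B3LYP-D3(BJ)/def2-SVP in the gas phase for the fluoro member. Beside that stands a 14.8 kcal/mol barrier in electronic energy above the separated molecules at B3LYP-D3(BJ)/def2-SVP in the gas phase for the 4-bromophenyl member.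

What does the structure at the top of the climb look like? The two bonds to watch are C5-C4 and C7-O6. By bond order is meant the Wiberg bond order in the IAO basis, at B3LYP-D3(BJ)/def2-SVP. Begin with the methoxymethyl chain, where the optimised structure has C5-C4 at 2.01 Å and C7-O6 at 2.07 Å at the transition state of the methoxymethyl member. C5-C4 has made 50% of its change in bond order, and C7-O6 has made 34% of its change in bond order. Switch to the ring with bromine on it, which gives C5-C4 at 1.96 Å and C7-O6 at 2.13 Å at the transition state of the 4-bromophenyl member. C5-C4 has made 53% of its change in bond order, and C7-O6 has made 31% of its change in bond order. Now the tail with fluorine on the methylene, whose saddle point shows C5-C4 at 1.99 Å and C7-O6 at 2.11 Å at the transition state of the fluoro member. At the transition state of the fluoro member, C7-O6 is less advanced than C5-C4. The transition state is central in all five members.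

Then the other end of the path, the closed ring set against the starting pair. In rising order of the reaction energy in electronic energy between the separate, relaxed molecules of the two sides at ωB97M-V/def2-TZVP//B3LYP-D3(BJ)/def2-SVP in the gas phase: the fluoro member, -30.3 kcal/mol, and the 4-bromophenyl member, -29.7 kcal/mol, and the 2-fluorophenyl member, -29.4 kcal/mol, about the same; the ethoxy member, -28.1 kcal/mol, and the methoxymethyl member, -27.6 kcal/mol, about the same.

Does the reaction energy go along with the barrier here?

Among the five members, in five of the six pairs that differ in both, the lower barrier in electronic energy above the separated molecules at ωB97M-V/def2-TZVP//B3LYP-D3(BJ)/def2-SVP in the gas phase goes with the lower reaction energy between the separate, relaxed molecules of the two sides, in the other one with the higher; in three further pairs the barrier differs though the reaction energy does not.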